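Which bonds have to be made and broken in `C[C:3]#[CH:9].Fc1ccccc1[S:8][OH:2]>>C/[CH:3]=[CH:9]/[S@@:8](c1ccccc1F)=[O:2]`? As drawn, from left to right, this step is a syn addition of a sulfenic acid to an alkyne over five centres, giving the vinyl sulfoxide. Start with the partners. `[CH:9]#[C:3]C` is propyne: C3 carries the methyl group, C9 carries the terminal hydrogen, and a triple bond joins the two. `[OH:2][S:8]c1ccccc1F` is the sulfenic acid: S8 carries the aromatic ring and O2, and O2 carries H2. Where is the fluorine? On the ring carbon next to the one bonded to S8. Now for your list of bonds: C9-S8 forms, C3-H2 forms, and O2-H2 breaks. Which alkyne carbon takes the sulfur? The terminal one, C9, and H2 lands on C3, the carbon with the methyl group. What is new in the product? C3-C9 is drawn as a double bond, with C9 bearing sulfur and its own hydrogen, C3 bearing the methyl group and the former H2, and the methyl group and sulfur trans across it. S8 now bears O2 through a double bond, and O2 has lost its hydrogen. Both barriers are electronic energies in the gas phase, counted from the separated molecules, on geometries from B3LYP-D3(BJ)/def2-SVP. 16.9 kcal/mol at B3LYP/def2-SVP, 11.2 kcal/mol at B3LYP-D3(BJ)/def2-SVP: this step's barrier moves by -5.7 kcal/mol between the two. The moves of 338 steps computed alike in its class have the median -6.4 kcal/mol; eight of ten of those steps lie between -9.1 kcal/mol and -5.1 kcal/mol: this step lies inside that span. For a next step computed alike expect the barrier at B3LYP-D3(BJ)/def2-SVP within 2.7 kcal/mol of its barrier at B3LYP/def2-SVP plus the class's median: eight of ten or more of the counted steps lay inside. If nothing is added, this step's barrier at B3LYP/def2-SVP is 5.7 kcal/mol off the one at B3LYP-D3(BJ)/def2-SVP; with the median added the sum reads 10.5 kcal/mol and misses by 0.7 kcal/mol: within the allowance. This step is itself among the 338 steps counted.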